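Problem. The step to be judged is `C#[C:2][CH2:5][O:9][C:6](=O)C(N)=O>>[O:9]=[CH2:5].C#[C:2][C:6](=O)C(N)=O`. How high is the barrier, and how long are C6-C2, C5-C2 and C6-O9 at the transition state? The convention for the answer: barriers are counted from the reactant as the data set optimised it on its own; unless something else is named they are given in electronic energy, in the gas phase, at B3LYP-D3/TZVP. The energies are the RGD1 data set's own, at B3LYP-D3/TZVP; the set assigned the saddle point to this reaction with a trained classifier and reports no path followed from it at a DFT level; bond orders and charges are ours, at B3LYP-D3(BJ)/def2-SVP on the data set's geometries.

Solution. What has to be known before any number? Which bonds change. In the reactant `C#[C:2][CH2:5][O:9][C:6](=O)C(N)=O` the methylene carbon C5 carries the alkynyl carbon C2 and the ester oxygen O9, and O9 is bonded to the carbonyl carbon C6. The products are `[CH2:5]=[O:9]` and `C#[C:2][C:6](=O)C(N)=O`. Set side by side, the drawn structures show that C6-C2 forms, C5-C2 breaks, C6-O9 breaks, and C5-O9 rises to a double bond. The four reacting atoms C2, C5, O9 and C6 make a ring of four atoms at the saddle point.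

What would one say about the height of the barrier from the structures alone? The forecaster reasoned that a four-centre shift of this kind should be costly. It reasoned that an alkynyl group should be a good migrating group, since its linear pi system could hold partial bonds to two centres. The forecaster thought that C6 should be strongly electrophilic beside the neighbouring amide carbonyl, so that C2 could begin to bond there like an acetylide. These two points were expected to soften the cost somewhat.

The calculation gives a 71.3 kcal/mol barrier in electronic energy at B3LYP-D3/TZVP in the gas phase (above the reactant as the data set optimised it on its own). On the height, the blind forecast of 63.0 kcal/mol for the barrier in electronic energy at B3LYP-D3/TZVP in the gas phase (above the reactant as the data set optimised it on its own) came out 8.3 kcal/mol too low. What do the two sides contribute to the picture? The calculation gives a reaction energy of 26.6 kcal/mol in electronic energy at B3LYP-D3/TZVP in the gas phase (between the molecules of the two sides, each as the data set optimised it on its own). For the back reaction it gives a reverse barrier of 44.7 kcal/mol in electronic energy at B3LYP-D3/TZVP in the gas phase (above the separate products, each as the data set optimised it on its own).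

Next, how stretched are the two breaking bonds? The forecaster expected an uneven saddle point. It reasoned that the polar C6-O9 bond should be eased apart by the carbonyl growing at C5, so that it would be stretched less than the other breaking bond. The forecaster held that C5-C2 would have to lengthen a good deal so that the alkyne could reach C6.

The saddle point of the calculation shows lengths of 1.66 Å for C6-C2 and 1.66 Å for C5-C2 and 1.95 Å for C6-O9 at the transition state. On the carbon-carbon bond that breaks, the forecast of 2.15 Å for C5-C2 came out 0.49 Å too long. On the carbon-oxygen bond that breaks, the forecast of 1.95 Å for C6-O9 came out exactly right, which counts as a hit. For the two bonds that C2 holds, C6-C2 at the transition state, 1.66 Å, and C5-C2, 1.66 Å, are about the same.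

A length alone does not tell how much bonding is left, so what do the bond orders say? A word on their meaning: the bond orders are of Wiberg's kind, in the IAO basis and the charges are IAO charges, at B3LYP-D3(BJ)/def2-SVP on the data set's geometries. For the two breaking bonds, the bond order of C6-O9 at the transition state, 0.35, is smaller than that of C5-C2, 0.70. The forming bond shows a bond order of 0.66 for C6-C2 at the transition state, and the fourth bond of the ring shows a bond order of 1.19 for C5-O9. On how far each has come: C6-C2 stands at 61% of its change in bond order, C5-C2 stands at 33% of its change in bond order, and C6-O9 stands at 70% of its change in bond order. For the pair of breaking bonds, at the transition state, C5-C2 is less advanced than C6-O9. For the two bonds at C2, C6-C2 is further along than C5-C2 at the transition state.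

Where does that place the saddle point as a whole? The calculation says that on average the three forming and breaking bonds stand at 55% of their change in bond order at the transition state, and this is a central transition state. How evenly the three bonds share the change is given by a synchronicity of 0.80 at the transition state.

In short: a barrier of 71.3 kcal/mol in electronic energy at B3LYP-D3/TZVP in the gas phase (above the reactant as the data set optimised it on its own); C6-C2 at 1.66 Å and C5-C2 at 1.66 Å and C6-O9 at 1.95 Å at the transition state.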